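Bonds to make and break, labels as drawn in `CC[S@@:9](=O)c1ncco1.C[C:1](=[O:5])[O:7][OH:2]>>CC[S@@:9](=O)(c1ncco1)=[O:2].C[C:1]([OH:5])=[O:7]`: S9-O2 and H2-O5 form, O2-H2 and O2-O7 break. The step drawn here, read from left to right, is an oxidation of a sulfoxide to a sulfone by a peracid. The barrier is computed for the neutral sulfoxide and the neutral peracid in the gas phase, so it gives no rate, and this step alone does not show how a sulfoxide compares with its sulfide. In the sulfoxide, S9 carries an ethyl group, one oxygen and a ring carbon. That ring has five members, among them one nitrogen and one oxygen, and the carbon bonded to S9 stands between those two ring atoms. The peracid is a short chain: a methyl group on C1, O5 double-bonded to C1, O7 single-bonded to C1, then O2 on O7, and H2 on O2. O2 is the outer oxygen of the peroxide link, and this is the atom that passes to sulfur. H2 passes from O2 to O5. C1-O5 drops to a single bond and O7-C1 rises to a double bond. The new sulfone has two oxygens on S9 beside the ethyl group and the ring carbon, and the peracid has become acetic acid. Gas phase, electronic energies, barriers from the separated molecules; the geometries come from B3LYP-D3(BJ)/def2-SVP. The barrier of this step: 10.0 kcal/mol at B3LYP-D3(BJ)/def2-SVP; 10.4 kcal/mol at B3LYP-D3(BJ)/def2-TZVP; the move, +0.4 kcal/mol. Eight of ten of the 44 steps of its class computed alike show a move between +0.3 kcal/mol and +1.9 kcal/mol, with a median of +1.0 kcal/mol: this step lies inside that span. For a next step of this class computed alike, add the class's median to its barrier at B3LYP-D3(BJ)/def2-SVP and allow 0.9 kcal/mol either way for the barrier at B3LYP-D3(BJ)/def2-TZVP: it held in eight of ten or more of these steps. This step's own barriers, 10.0 kcal/mol at B3LYP-D3(BJ)/def2-SVP and 10.4 kcal/mol at B3LYP-D3(BJ)/def2-TZVP, differ by 0.4 kcal/mol; with the median added the sum reads 11.0 kcal/mol and misses by 0.6 kcal/mol: within the allowance; for this one step adding the median widens the miss. None of the 44 steps counted is this step.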